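Look at `CC(=O)[C:9]#[N+:6][S-:4].[CH2:8]=[O:3]>>CC(=O)[C:9]1=[N:6][S:4][O:3][CH2:8]1`: the bonds you have to make are C9-C8 and S4-O3.

The step drawn here, read from left to right, is a 1,3-dipolar cycloaddition of a nitrile sulfide to a carbonyl group.

This way round is one of two ways in which these two partners could add; calculation alone does not settle which way such partners take in an experiment.

What are you starting from? The nitrile sulfide is a chain of C9, N6 and S4, with a triple bond between C9 and N6, a formal plus charge on N6 and a formal minus charge on S4. An acetyl group sits on C9. Its partner is formaldehyde, in which C8 carries two hydrogens and a double bond to O3. And what has to break? No bond breaks outright. C8-O3 drops to a single bond, and C9-N6 is drawn as a double bond in the product, where N6 and S4 carry no formal charge. What do you end with? A five-membered ring, with the acetyl group on its carbon C9.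

The structures are the gas-phase ones throughout, and a solvent model is laid on them in single-point calculations; the level is B3LYP-D3(BJ)/def2-SVP throughout, and the kind of energy is electronic; as its zero a barrier has the separated molecules.

For this step a barrier of 7.6 kcal/mol in the gas phase stands beside one of 8.3 kcal/mol in a conductor-like polarizable continuum model of toluene: the change of medium shifts the barrier by +0.7 kcal/mol.

Across the 52 steps counted in this class, the shift of the barrier has +1.9 kcal/mol as its median and +1.2 kcal/mol to +2.7 kcal/mol as the span of eight in ten; this step is not one of the counted; it lies below that span; such counts kept out most steps for which a remark of their own is given, as one is above.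

Where a further step of this class comes in, the barrier in the gas phase plus 1.9 kcal/mol serves as the estimate of the one in the conductor-like model of toluene; that estimate has a margin of 0.8 kcal/mol, the span's greatest distance from the median; the margin is as wide as the shift scatters in the class and says nothing of a model's accuracy.

With this step's own numbers the rule reads 7.6 kcal/mol plus 1.9 kcal/mol, or 9.5 kcal/mol; the calculation in the conductor-like model of toluene gives 8.3 kcal/mol; the gap, 1.2 kcal/mol, lies outside the margin; the barrier in the gas phase, left as it is, lies 0.7 kcal/mol from the value computed in the conductor-like model of toluene: nearer than the rule's estimate.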